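In the reactant, `Fc1ccccc1-c1cc[n:4][c:3]([N:8]=[N+:5]=[N-:1])c1`, C3 carries the azide chain and stands directly beside the ring nitrogen N4. The chain runs from N8 through N5 to N1: N8 is bonded to C3, N5 bears the formal positive charge, and the terminal atom N1 bears the formal negative charge. N1, N5 and N8 carry no other group. N4 and C3 are neighbours in a six-membered pyridine ring. N4 carries no substituent and is bonded to C3 and to a ring carbon with a hydrogen on it. The other ring neighbour of C3 also carries a hydrogen. The only further group on the ring is a fluorophenyl group, attached at the ring carbon opposite N4, which lies two bonds from C3. Its fluorine sits on the carbon next to the one that joins the two rings.

The step takes place within this one molecule, and no atom is gained or lost. The terminal atom of the chain bends back onto the ring nitrogen: the new bond N4-N1 forms, and C3-N8 gains double-bond character. A five-membered ring closes through N4, N1, N5, N8 and C3. The product, `Fc1ccccc1-c1cc[n:4]2[n:1][n:5][n:8][c:3]2c1`, therefore has two fused rings, a six-membered one and a five-membered one of four nitrogens and one carbon, and they share the atoms N4 and C3. As drawn, it carries no formal charges. The fluorophenyl group stays on the same ring carbon of the six-membered ring, opposite N4, with its fluorine in the same place, and it takes no part in the new ring.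

57 reactions that we have computed ourselves make up a card of this reaction's class: each, as drawn, an azide-tetrazole ring closure, each with a path that joins its two ends; all of them start from a 2-azidopyridine with a group at position 4. At ωB97M-V/def2-TZVP//B3LYP-D3(BJ)/def2-SVP in the gas phase, all energies are electronic; a barrier counts from the minimum at the reactant end of the path. The card's barriers have a median of 20.1 kcal/mol; eight of ten lie between 19.7 kcal/mol and 20.4 kcal/mol. Tried on its own members, each left out in turn, the median of the others misses the calculated barrier by 0.2 kcal/mol on the mean; 100% of these estimates lie within two kcal/mol. This reaction's own estimate, made without it, is 20.1 kcal/mol. The barrier from the calculation itself is 20.0 kcal/mol. Among the card's barriers this one lies inside the span that holds eight of ten. The estimate came out 0.1 kcal/mol too high, a miss about as large as the card's mean error of 0.2 kcal/mol. At the saddle point, N4-N1 measures 1.97 Å to 1.99 Å in eight of ten of the card's reactions, 1.98 Å by the card's estimate and 1.98 Å in the calculation. By how far its bonds have changed, this is an early transition state.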